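The forecaster had before it the two drawn structures, the list of bonds that change, and the level and medium of the calculation; it had no energy, no length and no bond order. The reactant is `C=[C:6]1O[CH:1]=[CH:4][NH:7]1`, a five-membered ring in which C6 sits between the ring oxygen and N7 and bears an exocyclic methylene group. The product is `[H]/[N:7]=[CH:4]/[C@H:1]1O[C:6]1=C`, a three-membered ring made of C1, C6 and the oxygen, with the methylene group still on C6 and with C4 and N7 left outside the ring as an open arm. Reading one structure against the other, C6-C1 forms and N7-C6 breaks. Within the arm, C1-C4 drops to a single bond, and N7-C4 rises to a double bond. The reacting atoms C6, C1, C4 and N7 form a ring of four atoms at the transition state.

From the structures the forecaster reasoned that the step should be difficult. It reasoned that the reactant would profit from delocalisation of the nitrogen lone pair, and that the product would give this up for an isolated imine attached to a small ring. The forecaster argued that a shift of C6 from nitrogen to carbon, kept to one side by the ring, would have no favourable orbital pathway, so the climb was expected to exceed that of simple pericyclic rearrangements. The forecaster thought the product would lie above the reactant, so the saddle point was expected to come late. The forming bond should then already be advanced in its closing, and the breaking bond was expected to be stretched beyond an ordinary single bond while still short of complete severance.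

The geometry can be taken up at once. On the side of the forming bond, the optimised saddle point has C6-C1 measuring 1.83 Å at the transition state, to be set beside C6-C1 measuring 1.44 Å at the product end of the path. For this distance, the blind forecast of 1.85 Å for C6-C1 at the transition state is 0.02 Å longer than the calculated value and counts as a hit. The breaking bond starts with N7-C6 measuring 1.39 Å at the reactant end of the path, and the saddle point shows N7-C6 measuring 2.13 Å at the transition state. The forecast of 2.05 Å for N7-C6 is 0.08 Å shorter than the calculated value and counts as a hit.

How high the saddle point stands is the next question, and a convention is needed for it: unless something else is named, an energy here is an electronic energy at B3LYP-D3(BJ)/def2-SVP in the gas phase, and a barrier is counted from the minimum at the reactant end of the path. The calculation gives a barrier of 84.6 kcal/mol in electronic energy above the minimum at the reactant end of the path at B3LYP-D3(BJ)/def2-SVP in the gas phase. On the height of the climb, the blind forecast of 52.0 kcal/mol for the barrier in electronic energy above the minimum at the reactant end of the path at B3LYP-D3(BJ)/def2-SVP in the gas phase lies 32.6 kcal/mol under the calculated value. Between the two ends the computed path has a 35.6 kcal/mol reaction energy in electronic energy between the minima at the two ends of the path at B3LYP-D3(BJ)/def2-SVP in the gas phase.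

There remains the question of where along the change of bonding the saddle point lies. Lengths alone do not place it, and the bond orders are consulted; charges are IAO charges and bond orders are Wiberg bond orders in the IAO basis. The two bonds of the ring contraction show a C6-C1 bond order of 0.48 at the transition state and an N7-C6 bond order of 0.33. Expressed as progress, C6-C1 has made 48% of its change in bond order, whereas N7-C6 has made 70% of its change in bond order. The arm takes part as well, with an N7-C4 bond order of 1.68 and a C1-C4 bond order of 1.26. As to the course of the path, the path has a single stage, and along the path C6-C1 lags behind N7-C6. The calculation also yields a synchronicity of 0.81 at the transition state. Over both bonds, the two forming and breaking bonds have made 59% of their change in bond order on average at the transition state. Regarding the position of the saddle point, the blind forecast that the transition state would be late does not hold: the transition state is central.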